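The bonds to be made and broken stand in the reaction as drawn: `C/[N:8]=[N+:2](\C)[N-:9]C(=O)C(F)(F)F.C/[CH:3]=[CH:7]/C>>C[N:8]1[N:2](C)[N:9](C(=O)C(F)(F)F)[C@@H:7](C)[C@@H:3]1C`. As drawn, from left to right, this step is a 1,3-dipolar cycloaddition of an azimine to an alkene. Two bonds form, N8-C3 and N9-C7, and no bond is drawn as breaking. N8-N2 drops to a single bond, and C3-C7 drops to a single bond. The reactant side holds two separate molecules, and the product side holds one.

The azimine is an open chain of three nitrogen atoms. N8 stands at one end of the chain and carries a methyl group; a double bond joins it to N2, the middle atom, which carries a second methyl group and the formal positive charge. A single bond joins N2 to N9, the other end of the chain, which carries the formal negative charge and a trifluoroacetyl group, bound through its carbonyl carbon. The alkene is a four-carbon molecule with its double bond between C3 and C7. Each of these two carbons carries one methyl group and one hydrogen, and the two methyl groups are drawn trans across the double bond.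

The product is a neutral molecule, drawn with no formal charges, built on a saturated five-membered ring of three nitrogen atoms and two carbon atoms. Its ring runs from N8 through N2, N9, C7 and C3 and back to N8. C3 and C7 are drawn with defined configuration.

All energies are electronic energies in the gas phase; reaction energies are differences between the separate, relaxed molecules of the two sides; the two levels differ in how the energy is computed, not in the structures: the geometries are those of B3LYP-D3(BJ)/def2-SVP. The reaction energy of this step is -36.8 kcal/mol at M06-2X/def2-TZVP, -38.7 kcal/mol at ωB97M-V/def2-TZVP: the reaction energy shifts by -1.9 kcal/mol. For this class (232 counted steps), the median shift is -2.1 kcal/mol, with eight of ten between -2.6 kcal/mol and -1.2 kcal/mol; this step is among those counted and lies inside that span. With a further step of this class in hand, the reaction energy at ωB97M-V/def2-TZVP is estimated as the one at M06-2X/def2-TZVP less 2.1 kcal/mol, give or take 0.9 kcal/mol, that span's farthest reach from its median; the margin is on the shift between the two levels alone, not on how accurate either level is. This step by the rule: -36.8 kcal/mol less 2.1 kcal/mol comes to -38.9 kcal/mol; the value computed at ωB97M-V/def2-TZVP is -38.7 kcal/mol; the two values lie 0.2 kcal/mol apart, inside the margin.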